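`C[C:3]([CH3:7])=[CH:1]/[C:8](C)=[N:9]/c1ccco1`

Let us read the drawing from left to right before we say anything else. C3 carries two methyl groups and is double-bonded to C1. C1 is joined to C8, which carries a methyl group of its own and is double-bonded to N9, and N9 carries a furan ring. One of the two methyl groups on C3 has C7 as its carbon, and H7 is one of its hydrogens. Here is the step on the board: `C[C:3]([CH3:7])=[CH:1]/[C:8](C)=[N:9]/c1ccco1>>C[C:3](=[CH2:7])/[CH:1]=[C:8](/C)[NH:9]c1ccco1`. As drawn, from left to right, this step is a [1,5] sigmatropic shift of hydrogen from a methyl group, cis to the imine carbon and facing the lone pair of nitrogen, to the nitrogen of a 1-azadiene, giving a dienamine.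

In the drawing, the H7-C7 bond breaks and the H7-N9 bond forms. C7-C3 rises to a double bond, and so does C1-C8. C3-C1 drops to a single bond, and so does C8-N9.

How high is the barrier of this step? And when we say "the barrier", which number do we mean: in which kind of energy, and counted from where? We settle a convention for the board: unless something else is named, an energy here is an electronic energy at ωB97M-V/def2-TZVP on geometries from B3LYP-D3(BJ)/def2-SVP in the gas phase and a barrier is counted from the reactant at its lowest located minimum. The calculation gives a barrier of 28.7 kcal/mol in electronic energy above the reactant at its lowest located minimum at ωB97M-V/def2-TZVP//B3LYP-D3(BJ)/def2-SVP in the gas phase.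

Now we go through the kinds of energy one at a time. Zero-point energy comes next, and we write down a barrier of 25.8 kcal/mol in electronic energy with zero-point energy above the reactant at its lowest located minimum at ωB97M-V/def2-TZVP//B3LYP-D3(BJ)/def2-SVP in the gas phase. The enthalpy of activation is the heat content of the transition state minus that of the reactant, at constant pressure. Our step has a barrier of 25.3 kcal/mol in enthalpy above the reactant at its lowest located minimum at ωB97M-V/def2-TZVP//B3LYP-D3(BJ)/def2-SVP in the gas phase. We note beside it that at B3LYP-D3(BJ)/def2-SVP in the gas phase, enthalpy in place of electronic energy lowers the barrier, counted from the reactant at its lowest located minimum, by 3.4 kcal/mol.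

Free energy is the next entry on the board, and here we have a barrier of 26.5 kcal/mol in free energy (harmonic, 1 atm) above the reactant at its lowest located minimum at ωB97M-V/def2-TZVP//B3LYP-D3(BJ)/def2-SVP in the gas phase. What happens when the low modes get their own treatment? The computed entry becomes a barrier of 26.3 kcal/mol in free energy (low modes after Grimme, 1 atm) above the reactant at its lowest located minimum at ωB97M-V/def2-TZVP//B3LYP-D3(BJ)/def2-SVP in the gas phase. Now the standard state, taken for each treatment in turn. We write a barrier of 26.5 kcal/mol in free energy (harmonic, 1 M) above the reactant at its lowest located minimum at ωB97M-V/def2-TZVP//B3LYP-D3(BJ)/def2-SVP in the gas phase. Beneath it goes a barrier of 26.3 kcal/mol in free energy (low modes after Grimme, 1 M) above the reactant at its lowest located minimum at ωB97M-V/def2-TZVP//B3LYP-D3(BJ)/def2-SVP in the gas phase.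

From where do we count? Up to now our zero has been the lowest minimum of the reactant. The end of the path is a starting point of its own, and from there the board takes a barrier of 28.7 kcal/mol in electronic energy above the minimum at the reactant end of the path at ωB97M-V/def2-TZVP//B3LYP-D3(BJ)/def2-SVP in the gas phase.

Where does the step lead? We record a reaction energy of 7.3 kcal/mol in electronic energy between the minima at the two ends of the path at B3LYP-D3(BJ)/def2-SVP in the gas phase. The step ends on a reaction energy of 3.9 kcal/mol in electronic energy between the minima at the two ends of the path at ωB97M-V/def2-TZVP//B3LYP-D3(BJ)/def2-SVP in the gas phase.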